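`CC(C)/[CH:1]=[N+:9](/C)[CH2-:2].CO[C:8]#[CH:7]`

We start with the ring of five atoms in which the bonds change, C1, N9, C2, C8 and C7, and we write the whole step on the board: `CC(C)/[CH:1]=[N+:9](/C)[CH2-:2].CO[C:8]#[CH:7]>>CO[C:8]1=[CH:7][C@@H:1](C(C)C)[N:9](C)[CH2:2]1`. The step drawn here, read from left to right, is a 1,3-dipolar cycloaddition of an azomethine ylide to an alkyne.

Let us walk round the left side slowly. C1 carries a hydrogen and the isopropyl group, and it is joined to N9 by a double bond. N9 carries the methyl group and a formal positive charge. C2 is a methylene end on N9, with a formal negative charge. In the other reactant, C8 carries the methoxy group, C7 carries a hydrogen, and the two are joined by a triple bond.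

Now the right side. C7 is joined to C1 and C2 is joined to C8, so a ring closes, and the two bonds that form are C1-C7 and C2-C8. C1-N9 drops to a single bond, and N9 carries no formal charge any more. C7-C8 is drawn triple on the left and double on the right, with the methoxy group still on C8.

We fix our terms on the board: the level is B3LYP-D3(BJ)/def2-SVP in the gas phase, the energies are given in electronic energy and a barrier is counted from the complex of the two partners, unless something else is named. For the bonds, the bond orders are of Wiberg's kind, in the IAO basis. Along the path the bonds change in one stage.

We walk the path from the reactant end, watching the pair C1 and C7 and the pair C2 and C8. Where on that path does the transition state lie? The transition state lies at 17% of the stretch of the path in which the bonds change. How high does it stand? We write down a barrier of 2.1 kcal/mol above the complex of the two partners, in electronic energy at B3LYP-D3(BJ)/def2-SVP in the gas phase. Right beside it goes a barrier of 3.1 kcal/mol above the complex of the two partners, in electronic energy at ωB97M-V/def2-TZVP//B3LYP-D3(BJ)/def2-SVP in the gas phase.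

How far have the two forming bonds come at that saddle point? The two forming bonds have made 14% of their change in bond order at the transition state, on average: by that measure (under 40% early, over 60% late) it is early; where it lies on the way, in per cent of the stretch, is another measure.

What lengths and bond orders do C1-C7 and C2-C8 show on the far side of the transition state? The point at 25% of the stretch of the path in which the bonds change has an electronic energy at B3LYP-D3(BJ)/def2-SVP in the gas phase of 1.7 kcal/mol above the complex of the two partners, with 2.70 Å for C1-C7 (bond order 0.20), 2.33 Å for C2-C8 (0.26).

Then we return to C1-C7 and C2-C8 once more, and to the energy. The point at 75% of that stretch has an energy of -45.2 kcal/mol, with 2.10 Å for C1-C7 (bond order 0.75), 1.58 Å for C2-C8 (0.93).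

At 75% of that stretch the path is not yet at its end: the energy there lies 44.9 kcal/mol above the minimum at the product end of the path. The calculation gives a reaction energy that comes to -90.1 kcal/mol between the minima at the two ends of the path, in electronic energy at B3LYP-D3(BJ)/def2-SVP in the gas phase.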